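Start with the groups you can read off the drawing: `[CH:4]#[N+:8][NH-:3].Clc1cccc([C:7]#[N:5])c1>>Clc1cccc(-[c:7]2[nH:3][n:8][cH:4][n:5]2)c1`. What sits on the reacting atoms of `[CH:4]#[N+:8][NH-:3]`? C4 carries one hydrogen, and N3 carries one hydrogen and the formal negative charge, with N8, the formal positive centre, between them. And in `[N:5]#[C:7]c1cccc(Cl)c1`? C7, the carbon of the cyano group, is attached to a benzene ring with a chlorine meta to it, and N5 is the terminal nitrogen, bearing no other group.

The step drawn here, read from left to right, is a 1,3-dipolar cycloaddition of a nitrile imine to a cyano group.

Which bonds must form? There are two of them: C4-N5 joins the carbon end of the nitrile imine to the cyano nitrogen, and N3-C7 joins its nitrogen end to the cyano carbon. What do you have on the right? You have a triazole whose C7 bears the chlorophenyl group, with N3 and N5 as the neighbours of C7 in the ring and C4 between N5 and N8. C4-N8 and N5-C7, drawn triple on the left, are ring bonds on the right, and the formal charges on N3 and N8 are gone.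

Barriers are heights above the separated molecules; nothing was optimised in a solvent model: the gas-phase geometries are kept, and the energy in such a model is computed on them as they are; every barrier here is an electronic energy at B3LYP-D3(BJ)/def2-SVP. For this step the calculation gives a barrier of 6.0 kcal/mol in the gas phase and of 10.6 kcal/mol in a conductor-like polarizable continuum model of acetonitrile; the shift with the change of medium is +4.6 kcal/mol. In the class as counted, 48 steps, the shift of the barrier has +3.7 kcal/mol as its median and +2.2 kcal/mol to +4.7 kcal/mol as the span of eight in ten; this step is one of the counted; it lies within that span. If a further step of this class is in question, the barrier in the conductor-like model of acetonitrile is estimated as the one in the gas phase plus 3.7 kcal/mol, in most cases within 1.5 kcal/mol (so far does the span reach from its median); that margin is on the change of medium alone. With this step's own numbers the rule reads 6.0 kcal/mol plus 3.7 kcal/mol, or 9.7 kcal/mol, and the calculation in the conductor-like model of acetonitrile has 10.6 kcal/mol; the gap, 0.9 kcal/mol, lies inside the margin; the barrier in the gas phase, left as it is, lies 4.6 kcal/mol from the value computed in the conductor-like model of acetonitrile.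

How often such an estimate holds was counted on some computed cases of the class; for further cases it may hold less often.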